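At the reactant end of the path, before any bond has started to change, the atoms stand as the left side of this scheme draws them: `Fc1ccc([C:8]#[N+:1][CH2-:6])cc1.COC[C:7]#[N:9]>>COC[C:7]1=[N:9][CH2:6][N:1]=[C:8]1c1ccc(F)cc1`. As drawn, from left to right, this step is a 1,3-dipolar cycloaddition of a nitrile ylide to a nitrile.

One reactant, `[CH2-:6][N+:1]#[C:8]c1ccc(F)cc1`, is the nitrile ylide. Its chain of three heavy atoms runs C8, N1, C6. C8 is joined to N1 by a triple bond, and N1 carries the formal positive charge. C6 is a methylene carbon that carries the formal negative charge; it is bonded to N1 by a single bond and carries two hydrogens. C8 bears a para-fluorophenyl group, its aryl ring bonded directly to C8.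

The other reactant, `COC[C:7]#[N:9]`, is methoxyacetonitrile. Its cyano group consists of C7 and N9, joined by a triple bond. C7 bears a methylene group, and that methylene carbon bears the methoxy group. The ether oxygen therefore stands two bonds away from C7. N9 is the terminal atom of the chain and bears no substituent.

The reacting atoms are thus the two ends of the ylide, C6 and C8, and the two atoms of the cyano group, C7 and N9. Two bonds form between the reactants. C8-C7 joins the aryl-bearing end of the ylide to the nitrile carbon. C6-N9 joins the methylene end of the ylide to the nitrile nitrogen. No bond breaks as drawn. C7-N9 and C8-N1 each go from a triple bond on the left of the scheme to a double bond on the right. C6-N1 is drawn as a single bond on both sides.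

The product, `COC[C:7]1=[N:9][CH2:6][N:1]=[C:8]1c1ccc(F)cc1`, is a five-membered ring of three carbon atoms and two nitrogen atoms. Read around the ring, the atoms run C7, N9, C6, N1, C8 and back to C7. C6 is now a methylene carbon between the two ring nitrogens, N1 and N9. C7 bears the methoxymethyl group and C8 bears the para-fluorophenyl group, and these two substituted carbons are neighbours in the ring. The drawn product carries no formal charges.

At B3LYP-D3(BJ)/def2-SVP in the gas phase: electronic energies, counted from the complex of the two partners; a bond's progress is the share made of its change in Wiberg bond order between the path's two ends. 9.9 kcal/mol up to the saddle point, -53.1 kcal/mol from end to end of the path. At the saddle point C8-C7 measures 2.28 Å (bond order 0.28) and C6-N9 measures 2.32 Å (bond order 0.23). The 32 steps of its class, computed alike, have a median of 23% for how far the two forming bonds have come at the saddle point, and eight of ten lie between 18% and 24%; here it is 25% on the mean: this step lies at the upper edge of that span, within a point of its end. These steps split at their median reaction energy, -57.0 kcal/mol: the more downhill half has its saddle points at a median of 22%, the other half at 24%: in this class the bonds have come less far at the saddle points of the more downhill steps; this step is of the less downhill half. Its class beside two others computed alike, in the order of their median reaction energies; each gives that median and the median of how far the bonds have come at the saddle points: this step's class, 32 steps: -57.0 kcal/mol, 23%; a hetero-Diels-Alder reaction of a diene with a heterodienophile, 617 steps: -15.4 kcal/mol, 43%; a 1,3-shift of a silyl group from carbon to oxygen, 136 steps: -7.9 kcal/mol, 54%. Within 5 points of the median of this step's class: there lie eight of ten or more of its steps, and so much a next step of the class has to allow for; less far the more downhill that next step is.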